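What happens in `C[C@@H:7]1[N:9]=[N:2][CH2:1][CH:3]=[C:4]1C1CC1>>C/[CH:7]=[C:4](\C1CC1)[CH:3]=[CH2:1].[N:9]#[N:2]`, and how high is the barrier for it?

Start with the ring as drawn, `C[C@@H:7]1[N:9]=[N:2][CH2:1][CH:3]=[C:4]1C1CC1`. It has six members, and two of them are nitrogen atoms joined by a double bond. N9 is bonded to C7, which carries a methyl group and one hydrogen and is a stereocentre. N2 is bonded to C1, a methylene carbon with no substituent. C7 is also bonded to C4, which carries the cyclopropyl group and has no hydrogen. C4 stands in a double bond to C3, and C3 bears one hydrogen and links on to C1. So the nitrogen pair is flanked by two saturated carbons, C7 and C1, and each of these is attached to one end of the ring's carbon-carbon double bond.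

Now read across to the products, `[CH2:1]=[CH:3]/[C:4](=[CH:7]/C)C1CC1` and `[N:9]#[N:2]`. The nitrogen pair leaves as dinitrogen, and the N2-N9 bond rises to a triple bond. The two bonds that held the pair to the carbon frame, C7-N9 and C1-N2, both break. What remains is a chain of four carbons in a row, C7, C4, C3 and C1. In that chain C7-C4 rises to a double bond, C3-C1 rises to a double bond, and C4-C3 drops to a single bond. C7 is a stereocentre in the ring and no longer one in the diene. The three-membered ring of the cyclopropyl group stays intact, and its carbons carry no labels. The methyl carbon carries none either. All six changes belong to one step with one saddle point, and what remains to ask is its height.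

Each number in a solvent rests on single points at the gas-phase geometries, in electronic energy at B3LYP-D3(BJ)/def2-SVP, and is set against the gas phase; the barrier is counted from the minimum at the reactant end of the path; up to 0.5 kcal/mol counts as about the same. For the loss of dinitrogen from the ring, the calculation finds a barrier of 9.6 kcal/mol in the gas phase. In the conductor-like model acetonitrile raises the barrier by 2.0 kcal/mol and toluene raises it by 1.1 kcal/mol. In SMD acetonitrile raises the barrier by 2.6 kcal/mol and toluene raises it by 1.4 kcal/mol. For acetonitrile SMD leaves the barrier 0.6 kcal/mol above the conductor-like model's, the larger of the two gaps between the models. The charges are IAO charges. The labelled atoms are the six ring atoms as drawn, C7, N9, N2, C1, C3 and C4: at them C7-N9 and C1-N2 break, C7-C4 and C3-C1 rise to double bonds, N2-N9 rises to a triple bond, and C4-C3 drops to a single bond. At the transition state the labelled atoms bear about as much charge, signs aside, as at the reactant end of the path. Of every 100 steps computed alike whose labelled atoms bear about as much charge, signs aside, at the transition state, acetonitrile in the conductor-like model lowers the barrier in 51, leaves it about the same in 33 and raises it in 16: this step is one of the 16 with the higher barrier; in SMD acetonitrile raises this step's barrier.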